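What could the forecaster see, and what stayed hidden? It had the structures and the list of changing bonds, and it had no number from the calculation. The drawing is this: `C=[CH:3][O:8][C:7](=O)[C:9](N)=O>>O=[C:7]=[O:8].C=[CH:3][C:9](N)=O`. In the reactant `C=[CH:3][O:8][C:7](=O)[C:9](N)=O`, C3 is the inner carbon of a vinyl group. O8 links it to the carbonyl carbon C7, and C7 is bonded to C9, the carbon of the amide group. On the right stand carbon dioxide `O=[C:7]=[O:8]` and `C=[CH:3][C:9](N)=O`. The changes can be read directly: C3-O8 breaks, C7-C9 breaks, C9-C3 forms, and C7-O8 rises to a double bond. The reacting atoms C3, O8, C7 and C9 form a ring of four atoms at the transition state. The drawing leaves open every distance at that point, and every energy.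

The forecaster reasoned that a shift across four centres would be orbitally awkward. It thought the pi system at C3 and the amide carbonyl on C9 would ease the shift somewhat. The forecaster expected the loss of carbon dioxide to push the step forward. The forecaster judged that the awkward shift would still weigh heavier than these aids. It expected C3-O8 and C7-C9 to be stretched to a similar length. The forecaster reasoned that the transition state would be central because both old bonds would be substantially broken and the new one partly made.

What has to be known first? How far the bond between the two carbons stretches. The optimised structures have a C7-C9 distance of 1.56 Å at the reactant end of the path and a C7-C9 distance of 1.80 Å at the transition state. The forecast of 1.95 Å for C7-C9 was 0.15 Å too long, which counts as a hit.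

The same question goes to the bond from the vinyl carbon to oxygen. Here the optimised structures have a C3-O8 distance of 1.39 Å at the reactant end of the path and a C3-O8 distance of 2.12 Å at the transition state. The forecast of 1.95 Å for C3-O8 was 0.17 Å too short. The two breaking bonds thus differ more in length at the transition state than the forecaster expected, with C3-O8 the longer.

And the bond that has to form? The path takes it from a C9-C3 distance of 2.30 Å to a C9-C3 distance of 1.50 Å at the product end of the path.

Distances need a second measure beside them: how much of each bond exists at the saddle point. By bond order is meant the Wiberg bond order in the IAO basis, by charge the IAO charge, at B3LYP-D3(BJ)/def2-SVP. The transition state carries a bond order of 0.51 for C7-C9 at the transition state, a bond order of 0.23 for C3-O8 and a bond order of 0.16 for C9-C3. The link inside the departing fragment shows a bond order of 1.39 for C7-O8.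

How far has each bond come on its way? C3-O8 has made 76% of its change in bond order, while C7-C9 has made 42% of its change in bond order. C9-C3 has made 16% of its change in bond order. The three forming and breaking bonds have made 45% of their change in bond order on average. The blind forecast that the transition state would be central holds: the transition state is central.

Where does the charge sit meanwhile? The oxygen that leaves its vinyl partner appears as O8 with a charge of -0.27 e at the reactant end of the path and as O8 with a charge of -0.41 e at the transition state. Its partner appears as C3 with a charge of 0.05 e at the reactant end of the path and as C3 with a charge of 0.02 e at the transition state. Does an intermediate interrupt the path? The path runs in one stage.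

That leaves the energy, and a convention has to be fixed for it: unless something else is named, an energy here is an electronic energy at ωB97M-V/def2-TZVP on geometries from B3LYP-D3(BJ)/def2-SVP in the gas phase, and a barrier is counted from the minimum at the reactant end of the path. How do the two ends of the path compare? The calculation gives a reaction energy of -25.0 kcal/mol in electronic energy between the minima at the two ends of the path at ωB97M-V/def2-TZVP//B3LYP-D3(BJ)/def2-SVP in the gas phase. And how high is the saddle point? Reaching it takes a barrier in electronic energy above the minimum at the reactant end of the path at ωB97M-V/def2-TZVP//B3LYP-D3(BJ)/def2-SVP in the gas phase that comes to 84.6 kcal/mol. The blind forecast of 52.0 kcal/mol for the barrier in electronic energy above the minimum at the reactant end of the path at ωB97M-V/def2-TZVP//B3LYP-D3(BJ)/def2-SVP in the gas phase was 32.6 kcal/mol too low.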